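`CCOc1cc[n:3]cc1.C[CH:6](C)[Cl:4]`

How high is the barrier of this step, and what does that number depend on?

Let us start with the drawing and leave the numbers aside for now. The first molecule is a six-membered ring with one nitrogen. That nitrogen is N3, and an ethoxy group sits on the ring carbon across from it. The second molecule is small: C6 carries two methyl groups, one hydrogen and Cl4. Written out with labels, the step is `CCOc1cc[n:3]cc1.C[CH:6](C)[Cl:4]>>CCOc1cc[n+:3]([CH:6](C)C)cc1.[Cl-:4]`. The step drawn here, read from left to right, is a Menshutkin-type alkylation of an azine at nitrogen by an alkyl halide. In this step N3-C6 forms and C6-Cl4 breaks, and the products are a cation with its positive charge drawn on N3 and a chloride anion.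

Now, what might one think before calculating anything? A forecaster looked at these structures alone. The forecaster reasoned that the ethoxy group should push electron density into the ring and make N3 a moderately good nucleophile. It reasoned that the two methyl groups on C6 would hinder the approach from the side opposite Cl4. It judged chloride to be a mediocre leaving group. One would expect a fairly high barrier from these points, above that of a primary alkyl halide. The forecaster argued that the step makes two ions from neutral molecules and that the polar continuum should stabilise both. It thought that trading the carbon-chlorine bond for the nitrogen-carbon bond would be roughly neutral. It expected a mildly downhill reaction.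

We need one convention before the first number: unless something else is named, an energy here is an electronic energy at ωB97M-V/def2-TZVP on geometries from B3LYP-D3(BJ)/ma-def2-SVP (with p functions on hydrogen) in a conductor-like polarizable continuum model of acetonitrile, and a barrier is counted from the separated molecules; the geometries were optimised in that medium too. With that agreed, the calculation arrives at a barrier of 21.7 kcal/mol in electronic energy above the separated molecules at ωB97M-V/def2-TZVP//B3LYP-D3(BJ)/ma-def2-SVP (with p functions on hydrogen) in a conductor-like polarizable continuum model of acetonitrile. On the height of this climb, the blind forecast of 30.0 kcal/mol for the barrier in electronic energy above the separated molecules at ωB97M-V/def2-TZVP//B3LYP-D3(BJ)/ma-def2-SVP (with p functions on hydrogen) in a conductor-like polarizable continuum model of acetonitrile lies 8.3 kcal/mol over the calculated value.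

Now to your second question, beginning with the zero. Separated molecules are one starting point. The other is the complex that the two partners form. Counting from it, the calculation has a barrier of 25.1 kcal/mol in electronic energy above the complex of the two partners at ωB97M-V/def2-TZVP//B3LYP-D3(BJ)/ma-def2-SVP (with p functions on hydrogen) in a conductor-like polarizable continuum model of acetonitrile.

The same comparison can be made on the surface where the geometries were optimised. Counted from the complex of the two partners the barrier in electronic energy at B3LYP-D3(BJ)/ma-def2-SVP (with p functions on hydrogen) in a conductor-like polarizable continuum model of acetonitrile is 4.6 kcal/mol higher than counted from the separated molecules. One caution: in a basis of this size each partner borrows the other's basis functions once the two are close, which lowers the complex and the transition state by a few kcal/mol against the separated molecules (basis-set superposition).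

Next, keep the structures fixed and change only the method. The barrier in electronic energy above the separated molecules in a conductor-like polarizable continuum model of acetonitrile, always with the saddle point and the minima on both sides as optimised at B3LYP-D3(BJ)/ma-def2-SVP (with p functions on hydrogen), comes to 13.6 kcal/mol at B3LYP-D3(BJ)/ma-def2-SVP (with p functions on hydrogen), 16.7 kcal/mol at B3LYP-D3(BJ)/def2-TZVP, 23.1 kcal/mol at M06-2X/def2-TZVP, 21.6 kcal/mol at ωB97X-D/def2-TZVP and 21.7 kcal/mol at ωB97M-V/def2-TZVP.

The medium comes last, again on unchanged geometries, and three continuum models are at hand. Going from the gas phase to a conductor-like polarizable continuum model of dichloromethane at B3LYP-D3(BJ)/ma-def2-SVP (with p functions on hydrogen), both on the geometries optimised in a conductor-like polarizable continuum model of acetonitrile, in electronic energy, lowers the barrier, counted from the separated molecules, by 7.4 kcal/mol. Next, going from the gas phase to a conductor-like polarizable continuum model of acetonitrile at B3LYP-D3(BJ)/ma-def2-SVP (with p functions on hydrogen), both on the geometries optimised in a conductor-like polarizable continuum model of acetonitrile, in electronic energy, lowers the barrier, counted from the separated molecules, by 8.3 kcal/mol. Finally, going from the gas phase to a conductor-like polarizable continuum model of water at B3LYP-D3(BJ)/ma-def2-SVP (with p functions on hydrogen), both on the geometries optimised in a conductor-like polarizable continuum model of acetonitrile, in electronic energy, lowers the barrier, counted from the separated molecules, by 8.5 kcal/mol.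

So where does the step lead? The calculation finds a reaction energy in electronic energy between the separate, relaxed molecules of the two sides at ωB97M-V/def2-TZVP//B3LYP-D3(BJ)/ma-def2-SVP (with p functions on hydrogen) in a conductor-like polarizable continuum model of acetonitrile that comes to -13.2 kcal/mol. The path shows a reaction energy in electronic energy between the minima at the two ends of the path at ωB97M-V/def2-TZVP//B3LYP-D3(BJ)/ma-def2-SVP (with p functions on hydrogen) in a conductor-like polarizable continuum model of acetonitrile that comes to -16.3 kcal/mol. A third figure is a reaction energy in electronic energy between the minima at the two ends of the path at B3LYP-D3(BJ)/ma-def2-SVP (with p functions on hydrogen) in a conductor-like polarizable continuum model of acetonitrile that comes to -23.5 kcal/mol. The blind forecast of -8.0 kcal/mol for the reaction energy in electronic energy between the separate, relaxed molecules of the two sides at ωB97M-V/def2-TZVP//B3LYP-D3(BJ)/ma-def2-SVP (with p functions on hydrogen) in a conductor-like polarizable continuum model of acetonitrile lies 5.2 kcal/mol over the calculated value.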